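`Fc1ccccc1[C:6](c1ccccc1F)=[O+:7][O-:5].[NH3:2]`

C6-N2 and O5-H2 are the bonds to be made, and N2-H2 is the bond to be broken, in `Fc1ccccc1[C:6](c1ccccc1F)=[O+:7][O-:5].[NH3:2]>>Fc1ccccc1[C:6](c1ccccc1F)([O:7][OH:5])[NH2:2]`. The step drawn here, read from left to right, is an addition of an N-H bond across a carbonyl oxide. Two molecules stand on the left. The carbonyl oxide `[O-:5][O+:7]=[C:6](c1ccccc1F)c1ccccc1F` carries two ortho-fluorophenyl groups on C6, each joined to C6 through a ring carbon whose neighbour in the ring bears the fluorine. C6 is drawn with a double bond to O7, which has a formal positive charge and is joined to the terminal oxygen O5, which has a formal negative charge. The two charges cancel, and the molecule as drawn is neutral. Its partner is ammonia, `[NH3:2]`, in which N2 bears three hydrogens, H2 among them. One molecule stands on the right, `[NH2:2][C:6]([O:7][OH:5])(c1ccccc1F)c1ccccc1F`. In this product, C6 has four neighbours where the carbonyl oxide gave it three: N2, O7 and the two aryl groups, all joined by single bonds. The new C6-N2 bond turns the nitrogen into an amino group that retains two hydrogens. H2 passes from N2 to O5, and the oxygen end becomes a hydroperoxide group. C6-O7 drops to a single bond. Neither O7 nor O5 bears a formal charge on the product side, and N2 bears none on either side. Electronic energies in the gas phase are used throughout; the geometries come from B3LYP-D3(BJ)/def2-SVP and stay the same at both levels; a reaction energy is the difference between the separate, relaxed molecules of the two sides. This step's reaction energy reads -43.1 kcal/mol at M06-2X/def2-TZVP and -42.7 kcal/mol at ωB97M-V/def2-TZVP: a shift of +0.4 kcal/mol. Over 41 counted steps of this class, the median shift is +0.9 kcal/mol, with eight of ten between +0.4 kcal/mol and +1.6 kcal/mol; among those counted, this step lies at the lower end of that span. For a further step of this class, the reaction energy at ωB97M-V/def2-TZVP is estimated as the one at M06-2X/def2-TZVP plus 0.9 kcal/mol; 0.7 kcal/mol is the margin, as far as that span reaches from the median; the margin tells how well the one level can stand in for the other in this class, not how accurate either is; a margin of more than half the median (0.7 kcal/mol on 0.9 kcal/mol) leaves the sign of the shift settled in eight cases of ten and its size open between +0.4 kcal/mol and +1.6 kcal/mol: what carries over is which way, not how far. Applied to this step, the rule turns -43.1 kcal/mol into -42.2 kcal/mol (plus 0.9 kcal/mol); at ωB97M-V/def2-TZVP the calculation gives -42.7 kcal/mol; the difference, 0.5 kcal/mol, is inside the margin; without the median shift the two values lie 0.4 kcal/mol apart: on this step the rule widens the gap.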